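A: The forecaster pictured a hydrogen sliding across the carbonyl group of `CC#C[CH:3]=[O:5]`. What the drawing shows is plain enough. H3 sits on C3, next to O5, and in `C[C+]=C=[C-:3][OH:5]` it sits on O5.

B: Then two bonds are at stake. C3-H3 breaks and O5-H3 forms. The whole labelled step, please.

A: `CC#C[CH:3]=[O:5]>>C[C+]=C=[C-:3][OH:5]`. The reacting atoms H3, C3 and O5 make a ring of three atoms at the transition state.

B: What did the forecaster make of that ring?

A: The forecaster reasoned that the hydrogen would have to bridge carbon and oxygen in a tight arrangement with poor overlap. It reasoned that a strong bond to hydrogen would have to be given up on the way. It also thought that the carbonyl double bond would have to be largely undone. On that account the forecaster expected a costly step.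

B: Anything to soften the cost?

A: The forecaster thought that the alkynyl group on the carbon could spread out the developing centre, and that the methyl cap could help further. It expected this relief to be limited.

B: And the look of the transition state?

A: The forecaster judged that the product would lie high above the aldehyde. It therefore expected a late transition state. It pictured the breaking bond as considerably stretched and expected the forming bond to be already fairly short. It guessed that the hydrogen would sit a little closer to carbon than to oxygen.

B: Now the calculation, geometry before energy. Where is H3 at the saddle point?

A: The calculation gives 1.19 Å for O5-H3 and 1.25 Å for C3-H3 at the transition state. For reference it gives C3-H3 at 1.12 Å at the reactant end of the path and O5-H3 at 0.97 Å at the product end of the path. At the transition state the hydrogen is closer to oxygen, so the guess that it would sit a little closer to carbon does not hold.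

B: How does the motion over the top look?

A: The saddle point has a single imaginary frequency of 2070i cm-1. Within that mode, of the stretching of the two forming and breaking bonds in the imaginary mode, O5-H3 makes up 70%.

B: I would like bond orders as well. Say what they mean here.

A: In what comes next, bond orders are Wiberg bond orders in the IAO basis and charges are IAO charges, at B3LYP-D3(BJ)/def2-SVP. The calculation gives a bond order of 0.48 for C3-H3 at the transition state and a bond order of 0.34 for O5-H3. The carbonyl link shows a bond order of 1.67 for C3-O5.

B: How far along does that put the two bonds to hydrogen?

A: By the calculation, C3-H3 has covered 46% of the way to its product bond order, and O5-H3 has covered 35% of the way to its product bond order. As an overall figure, on average the two forming and breaking bonds stand at 41% of their change in bond order. The calculation also gives a synchronicity of 0.87 at the transition state, and along the path the bonds change in one stage.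

B: Does the hydrogen carry charge as it crosses?

A: The calculation gives a charge of 0.10 e on H3 at the reactant end of the path and then a charge of 0.37 e on H3 at the transition state.

B: Now the height. State the convention.

A: For the energies, barriers are counted from the minimum at the reactant end of the path; unless something else is named they are given in electronic energy, in the gas phase, at ωB97M-V/def2-TZVP//B3LYP-D3(BJ)/def2-SVP. The calculation gives a barrier of 80.7 kcal/mol in electronic energy above the minimum at the reactant end of the path at ωB97M-V/def2-TZVP//B3LYP-D3(BJ)/def2-SVP in the gas phase.

B: Do the other functionals move it?

A: On this one geometry the barrier in electronic energy above the minimum at the reactant end of the path in the gas phase comes to 81.4 kcal/mol at B3LYP-D3(BJ)/def2-SVP, 82.0 kcal/mol at M06-2X/def2-TZVP and 80.7 kcal/mol at ωB97M-V/def2-TZVP.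

B: And the far end of the path?

A: The calculation gives a reaction energy of 44.9 kcal/mol in electronic energy between the minima at the two ends of the path at ωB97M-V/def2-TZVP//B3LYP-D3(BJ)/def2-SVP in the gas phase.

B: Then the guesses, one at a time. The height to begin with.

A: On the height, the blind forecast of 77.0 kcal/mol for the barrier in electronic energy above the minimum at the reactant end of the path at ωB97M-V/def2-TZVP//B3LYP-D3(BJ)/def2-SVP in the gas phase came out 3.7 kcal/mol too low.

B: The position of the saddle point?

A: On that point, the blind forecast that the transition state would be late does not hold: this is a central transition state.

B: The forming bond?

A: For its length, the blind forecast of 1.27 Å for O5-H3 at the transition state came out 0.08 Å too long, which counts as a hit.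

B: And the breaking bond?

A: For that one, the forecast of 1.23 Å for C3-H3 came out 0.02 Å too short, which counts as a hit.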